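How does this sulfine join the alkene, and what does the climb cost? Let us take it slowly and start from the drawing, with labels on the atoms that take part: `[CH2:3]=[S+:9][O-:1].C/[CH:2]=[CH:7]\c1cccc(C#N)c1>>C[C@H:2]1[CH2:3][S:9][O:1][C@H:7]1c1cccc(C#N)c1`. As drawn, from left to right, this step is a 1,3-dipolar cycloaddition of a sulfine (a thiocarbonyl oxide) to an alkene.

Begin with the left-hand partner. It is a chain of three atoms: the methylene carbon C3, the sulfur S9 in the middle, and the oxygen O1 at the far end. S9 carries the formal positive charge and O1 the formal negative one. C3 bears two hydrogens and nothing else. Now turn to the alkene. C2 carries a methyl group and one hydrogen. C7 carries one hydrogen and a benzene ring, and that ring has a cyano group in the meta position. The double bond is drawn cis.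

Now read across to the right-hand side. C3 is bonded to C2 there, and O1 is bonded to C7. Two bonds form, C3-C2 and O1-C7. C2-C7 drops to a single bond. C3-S9 drops to a single bond as well. The product is a five-membered ring with sulfur and oxygen side by side, and the methyl group and the substituted benzene ring stay on its two neighbouring carbons.

Two conventions come in here, for the numbers that we need. Charges are IAO charges and bond orders are Wiberg bond orders in the IAO basis. Barriers are counted from the complex of the two partners; unless something else is named they are given in electronic energy, in the gas phase, at B3LYP-D3(BJ)/def2-SVP.

Look now at the pair C3 and C2 and at the pair O1 and C7. At 26% of the stretch of the path in which the bonds change the electronic energy at B3LYP-D3(BJ)/def2-SVP in the gas phase is 15.8 kcal/mol above the complex of the two partners, with C3-C2 at 2.24 Å (bond order 0.30), O1-C7 at 2.51 Å (0.15).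

Where does the transition state lie? The transition state comes at 33% of the stretch of the path in which the bonds change. Judged by how far the bond changes have come, the transition state is early.

How high is that saddle point? For the climb the calculation gives a barrier of 16.6 kcal/mol in electronic energy above the complex of the two partners at B3LYP-D3(BJ)/def2-SVP in the gas phase. Beside it stands a barrier of 25.7 kcal/mol in electronic energy above the complex of the two partners at ωB97M-V/def2-TZVP//B3LYP-D3(BJ)/def2-SVP in the gas phase.

Along the path the bonds change in one stage. Do C3-C2 and O1-C7 change together, or one after the other? Along the path O1-C7 lags behind C3-C2.

Turn once more to C3-C2 and O1-C7. At 51% of the stretch of the path in which the bonds change the electronic energy at B3LYP-D3(BJ)/def2-SVP in the gas phase is 10.5 kcal/mol above the complex of the two partners, with C3-C2 at 1.80 Å (bond order 0.78), O1-C7 at 2.31 Å (0.37). At 51% of that stretch the path is not yet at its end: the energy there lies 46.3 kcal/mol above the minimum at the product end of the path. For the whole step the calculation finds a reaction energy of -35.8 kcal/mol in electronic energy between the minima at the two ends of the path at B3LYP-D3(BJ)/def2-SVP in the gas phase. The def2-SVP basis is too small for the bonds of oxidised sulfur. This step's reaction energy is better taken from ωB97M-V/def2-TZVP, which on the same geometries gives -30.2 kcal/mol.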